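In `C[c:3]1o[c:2](C)[cH:1][cH:8]1.FC(F)C[CH:9]=[O:6]>>C[C@@:3]12O[C@@:2](C)([CH:1]=[CH:8]1)[O:6][C@@H:9]2CC(F)F`, C3-C9 and C2-O6 have to form. C9-O6 drops to a single bond, C3-C8 and C1-C2 each drop to a single bond, and C8-C1 rises to a double bond. C2 and C3 each carry a methyl group and stay joined through the ring oxygen. C9 carries a hydrogen and the chain that ends in the two fluorine atoms. The reacting atoms form a ring of six atoms at the transition state, and its shape is exo. As drawn, from left to right, this step is a hetero-Diels-Alder reaction of a diene with a heterodienophile.

How high is the barrier of this step? Which of the several numbers for one saddle point does that word mean, and how far apart do those numbers lie?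

As a common reference, the level is ωB97M-V/def2-TZVP//B3LYP-D3(BJ)/def2-SVP in the gas phase, the energies are given in electronic energy and a barrier is counted from the separated molecules, unless something else is named. For this saddle point the calculation finds a barrier that comes to 19.5 kcal/mol above the separated molecules, in electronic energy at ωB97M-V/def2-TZVP//B3LYP-D3(BJ)/def2-SVP in the gas phase. That number belongs to one kind of energy, and the next kinds rest on the same stationary points. With the vibrations counted at their zero point, the step has a barrier that comes to 21.3 kcal/mol above the separated molecules, in electronic energy with zero-point energy at ωB97M-V/def2-TZVP//B3LYP-D3(BJ)/def2-SVP in the gas phase. Enthalpy brings a barrier that comes to 20.4 kcal/mol above the separated molecules, in enthalpy at ωB97M-V/def2-TZVP//B3LYP-D3(BJ)/def2-SVP in the gas phase.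

The free energy of activation is the difference in Gibbs free energy between the transition state and the separated reactants in a chosen standard state. The harmonic form of that quantity yields a barrier that comes to 34.7 kcal/mol above the separated molecules, in free energy (harmonic, 1 atm) at ωB97M-V/def2-TZVP//B3LYP-D3(BJ)/def2-SVP in the gas phase. The treatment of the low modes is a separate choice, and it yields a barrier that comes to 35.2 kcal/mol above the separated molecules, in free energy (low modes after Grimme, 1 atm) at ωB97M-V/def2-TZVP//B3LYP-D3(BJ)/def2-SVP in the gas phase. The standard state is another choice: the harmonic form then yields a barrier that comes to 32.8 kcal/mol above the separated molecules, in free energy (harmonic, 1 M) at ωB97M-V/def2-TZVP//B3LYP-D3(BJ)/def2-SVP in the gas phase, and the other treatment yields a barrier that comes to 33.3 kcal/mol above the separated molecules, in free energy (low modes after Grimme, 1 M) at ωB97M-V/def2-TZVP//B3LYP-D3(BJ)/def2-SVP in the gas phase.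

The geometries can also stay as they are while the method of the energy evaluation changes. Side by side, keeping the structures of the saddle point and of the minima on both sides as B3LYP-D3(BJ)/def2-SVP gave them, the barrier in electronic energy above the separated molecules in the gas phase is 18.3 kcal/mol at B3LYP-D3(BJ)/def2-SVP, 21.7 kcal/mol at B3LYP-D3(BJ)/def2-TZVP, 19.2 kcal/mol at M06-2X/6-311+G(d,p), 22.6 kcal/mol at ωB97X-D/def2-TZVP and 19.5 kcal/mol at ωB97M-V/def2-TZVP. Each of these levels also has its shift against the level of the geometry. Set against B3LYP-D3(BJ)/def2-SVP, B3LYP-D3(BJ)/def2-TZVP//B3LYP-D3(BJ)/def2-SVP raises the barrier, counted from the separated molecules, by 3.4 kcal/mol; both barriers are in electronic energy in the gas phase. Next, set against B3LYP-D3(BJ)/def2-SVP, M06-2X/6-311+G(d,p)//B3LYP-D3(BJ)/def2-SVP moves the barrier, counted from the separated molecules, by 0.9 kcal/mol: the two values count as about the same; both barriers are in electronic energy in the gas phase. Finally, set against B3LYP-D3(BJ)/def2-SVP, ωB97X-D/def2-TZVP//B3LYP-D3(BJ)/def2-SVP raises the barrier, counted from the separated molecules, by 4.3 kcal/mol; both barriers are in electronic energy in the gas phase.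

The last setting is the medium, with two continuum models for each of two solvents. For the first solvent, at B3LYP-D3(BJ)/def2-SVP, in electronic energy, a conductor-like polarizable continuum model of acetonitrile in place of the gas phase moves the barrier, counted from the separated molecules, by 0.9 kcal/mol: the two values count as about the same, while at B3LYP-D3(BJ)/def2-SVP, in electronic energy, the SMD (solvation model based on density) continuum model of acetonitrile in place of the gas phase raises the barrier, counted from the separated molecules, by 1.6 kcal/mol. For the second solvent, at B3LYP-D3(BJ)/def2-SVP, in electronic energy, a conductor-like polarizable continuum model of toluene in place of the gas phase moves the barrier, counted from the separated molecules, by 0.5 kcal/mol: the two values count as about the same, while at B3LYP-D3(BJ)/def2-SVP, in electronic energy, the SMD (solvation model based on density) continuum model of toluene in place of the gas phase raises the barrier, counted from the separated molecules, by 1.3 kcal/mol.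

Where does the step lead? The path has an 11.3 kcal/mol reaction energy between the minima at the two ends of the path, in electronic energy at B3LYP-D3(BJ)/def2-SVP in the gas phase. It also has a 3.2 kcal/mol reaction energy between the minima at the two ends of the path, in electronic energy at ωB97M-V/def2-TZVP//B3LYP-D3(BJ)/def2-SVP in the gas phase.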